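The question is what height the barrier of the step `C[C@H:8]([O:2][CH:5]=[CH2:4])[C:1]#[C:9]c1ccc(Br)cc1>>C[CH:8]=[C:1]=[C:9](c1ccc(Br)cc1)[CH2:4][CH:5]=[O:2]` has, and which kind of energy and which starting point that height belongs to.

C8 carries a methyl group and a hydrogen and stands between O2 and the alkyne carbon C1. The other alkyne carbon, C9, carries a bromophenyl ring. O2 also bears a vinyl group, with C5 bonded to the oxygen and C4 as its terminal methylene. The drawn product requires that C4-C9 forms and O2-C8 breaks. In the same step C5-O2 rises to a double bond, C4-C5 drops to a single bond, C8-C1 rises to a double bond and the C1-C9 triple bond drops to a double bond. O2 ends as the oxygen of an aldehyde, and C8, C1 and C9 end as an allene. The reacting atoms form a ring of six atoms at the transition state.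

The step drawn here, read from left to right, is a propargyl Claisen-type [3,3]-sigmatropic rearrangement to an allene. In the computed transition state, the group on the carbon losing its bond to oxygen is pseudo-equatorial: seen along the breaking bond, it lies farther than that carbon's hydrogen from the carbon beyond the oxygen; the pseudo-axial arrangement was not computed, so this barrier is that of the pseudo-equatorial arrangement alone and is not shown to be the reaction's lowest.

From these structures the forecaster reasoned that bond-making and bond-breaking would run in step. The barrier should then resemble that of the parent allyl shift, with a few corrections. The forecaster thought that the stiff alkyne and the awkward allene taking shape should push the barrier up. The aryl group on C9 should spread the partial charge or radical character building there. The methyl group on C8 should support the partial positive character as the carbon-oxygen bond loosens. On balance the barrier would stay near that of the parent shift. For the reaction energy, the forecaster reasoned that trading a carbon-oxygen single bond and a carbon-carbon pi bond for a carbon-carbon single bond and a carbonyl pi bond should pay well. Turning the alkyne into an allene was expected to take back part of that gain. Conjugation of the aryl group with the allene should help the product. The forecaster concluded that the step would run downhill.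

For the numbers that follow, unless something else is named, an energy here is an electronic energy at ωB97M-V/def2-TZVP on geometries from B3LYP-D3(BJ)/def2-SVP in the gas phase, and a barrier is counted from the reactant at its lowest located minimum. The calculation finds a barrier of 33.6 kcal/mol in electronic energy above the reactant at its lowest located minimum at ωB97M-V/def2-TZVP//B3LYP-D3(BJ)/def2-SVP in the gas phase. The blind forecast of 29.0 kcal/mol for the barrier in electronic energy above the reactant at its lowest located minimum at ωB97M-V/def2-TZVP//B3LYP-D3(BJ)/def2-SVP in the gas phase lies 4.6 kcal/mol under the calculated value.

Zero-point energy brings a barrier of 31.7 kcal/mol in electronic energy with zero-point energy above the reactant at its lowest located minimum at ωB97M-V/def2-TZVP//B3LYP-D3(BJ)/def2-SVP in the gas phase. The enthalpy scale gives a barrier of 31.5 kcal/mol in enthalpy above the reactant at its lowest located minimum at ωB97M-V/def2-TZVP//B3LYP-D3(BJ)/def2-SVP in the gas phase. The harmonic free energy comes out as a barrier of 32.7 kcal/mol in free energy (harmonic, 1 atm) above the reactant at its lowest located minimum at ωB97M-V/def2-TZVP//B3LYP-D3(BJ)/def2-SVP in the gas phase. Going from electronic energy to free energy (harmonic, 1 atm) at B3LYP-D3(BJ)/def2-SVP in the gas phase moves the barrier, counted from the reactant at its lowest located minimum, by 0.9 kcal/mol, which counts as about the same. Treating the low modes after Grimme leaves a barrier of 32.2 kcal/mol in free energy (low modes after Grimme, 1 atm) above the reactant at its lowest located minimum at ωB97M-V/def2-TZVP//B3LYP-D3(BJ)/def2-SVP in the gas phase.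

The standard state is the reference concentration at which each dissolved species is counted when a free energy is quoted. On the molar scale the harmonic treatment stands at a barrier of 32.7 kcal/mol in free energy (harmonic, 1 M) above the reactant at its lowest located minimum at ωB97M-V/def2-TZVP//B3LYP-D3(BJ)/def2-SVP in the gas phase. Its counterpart with the Grimme low modes is a barrier of 32.2 kcal/mol in free energy (low modes after Grimme, 1 M) above the reactant at its lowest located minimum at ωB97M-V/def2-TZVP//B3LYP-D3(BJ)/def2-SVP in the gas phase.

From where is the barrier counted? The minimum at the reactant end of the path is a starting point of its own, and from it the calculation has a barrier of 32.1 kcal/mol in electronic energy above the minimum at the reactant end of the path at ωB97M-V/def2-TZVP//B3LYP-D3(BJ)/def2-SVP in the gas phase.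

Now to where the step leads. The step has a -20.4 kcal/mol reaction energy in electronic energy between the minima at the two ends of the path at B3LYP-D3(BJ)/def2-SVP in the gas phase. The step shows a -19.1 kcal/mol reaction energy in electronic energy between the minima at the two ends of the path at ωB97M-V/def2-TZVP//B3LYP-D3(BJ)/def2-SVP in the gas phase. The step comes with a -18.4 kcal/mol reaction energy in electronic energy between the separate, relaxed molecules of the two sides at ωB97M-V/def2-TZVP//B3LYP-D3(BJ)/def2-SVP in the gas phase. The blind forecast of -15.0 kcal/mol for the reaction energy in electronic energy between the separate, relaxed molecules of the two sides at ωB97M-V/def2-TZVP//B3LYP-D3(BJ)/def2-SVP in the gas phase lies 3.4 kcal/mol over the calculated value.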